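`Fc1c(F)c(F)c([C:1]#[N+:5][S-:9])c(F)c1F.CO[C:2]#[C:7]C`

Groups at the reacting atoms come first. C1 carries a benzene ring with five fluorine atoms: every ring carbon bears fluorine except the one bonded to C1. C2 carries a methoxy group through its oxygen, and C7 carries a methyl group. S9 carries nothing beyond its bond to N5.

The whole reaction as drawn: `Fc1c(F)c(F)c([C:1]#[N+:5][S-:9])c(F)c1F.CO[C:2]#[C:7]C>>CO[c:2]1[c:1](-c2c(F)c(F)c(F)c(F)c2F)[n:5][s:9][c:7]1C`. As drawn, from left to right, this step is a 1,3-dipolar cycloaddition of a nitrile sulfide to an alkyne.

In the nitrile sulfide `Fc1c(F)c(F)c([C:1]#[N+:5][S-:9])c(F)c1F`, the atoms C1, N5 and S9 form a chain. C1 is triply bonded to N5, N5 has a formal plus charge, and S9 at the end of the chain has a formal minus charge. The alkyne `C[C:7]#[C:2]OC` has a triple bond between C2 and C7, and its two ends differ: one bears oxygen, the other a methyl carbon. Neither alkyne carbon bears hydrogen.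

Two bonds form. C1-C2 joins the carbon with the fluorinated ring to the carbon with the methoxy group. S9-C7 joins the sulfur end of the chain to the carbon with the methyl group. C1-N5 and C2-C7, each drawn as a triple bond on the left, are ring bonds on the right.

The product `CO[c:2]1[c:1](-c2c(F)c(F)c(F)c(F)c2F)[n:5][s:9][c:7]1C` has a new five-membered ring made of three carbons, a nitrogen and a sulfur, and it is drawn with no formal charges. In it, C1 bears the fluorinated ring, C2 the methoxy group and C7 the methyl group, while S9 is bonded to N5 and C7.

The geometries come from B3LYP-D3(BJ)/def2-SVP; the barriers, electronic energies in the gas phase, count from the separated molecules. At B3LYP-D3(BJ)/def2-SVP this step's barrier is 7.5 kcal/mol, at ωB97M-V/def2-TZVP 11.0 kcal/mol: a move by +3.5 kcal/mol. In its class, 298 steps computed alike, the same change comes to +3.9 kcal/mol in the median and to between +3.2 kcal/mol and +5.3 kcal/mol in eight of ten: this step lies inside that span. A next step of this class computed alike: its barrier at B3LYP-D3(BJ)/def2-SVP plus the class's median, give or take 1.4 kcal/mol, is what to expect at ωB97M-V/def2-TZVP: it held in eight of ten or more of these steps. Tried on this step: 11.4 kcal/mol expected, 11.0 kcal/mol found at ωB97M-V/def2-TZVP: off by 0.4 kcal/mol, inside the allowance.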